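`[Cl:5][C:4][Cl:1].C[SiH3:9]`

Two chlorine atoms, Cl1 and Cl5, sit on the carbene carbon C4, and silicon Si9 carries a methyl group and three hydrogens, one of them H9: `[Cl:5][C:4][Cl:1].C[SiH3:9]>>C[SiH2:9][C@@H:4]([Cl:5])[Cl:1]`. The step drawn here, read from left to right, is an insertion of a singlet carbene into the Si-H bond of a hydrosilane. On the left stand two molecules. One is dichlorocarbene, `[Cl:5][C:4][Cl:1]`, whose C4 has two bonds, both to chlorine, and no hydrogen. The other is methylsilane, `C[SiH3:9]`. On the right stands one molecule, `C[SiH2:9][CH:4]([Cl:5])[Cl:1]`, a silane with a dichloromethyl group on Si9. Two bonds are new on the product side, C4-Si9 and C4-H9, and Si9-H9 is gone: H9 passes from Si9 to C4. Si9 has four neighbours on both sides of the arrow: in the product they are its methyl group, two hydrogens and C4. C4 goes from two neighbours to four, with Si9, H9, Cl1 and Cl5. Reaction energies are differences between the separate, relaxed molecules of the two sides; electronic energies in the gas phase are used throughout; the geometries come from B3LYP-D3(BJ)/def2-SVP and stay the same at both levels. This step's reaction energy reads -82.5 kcal/mol at M06-2X/def2-TZVP and -80.1 kcal/mol at ωB97M-V/def2-TZVP: the reaction energy shifts by +2.4 kcal/mol. Over 39 counted steps of this class, shifts run from +1.4 kcal/mol to +2.4 kcal/mol in eight cases of ten, with a median of +1.9 kcal/mol; this step, one of those counted, lies at the upper end of that span. Given a further step of the class, add 1.9 kcal/mol to its reaction energy at M06-2X/def2-TZVP to estimate the one at ωB97M-V/def2-TZVP, with a margin of 0.5 kcal/mol, that span's farthest reach from its median; the margin tells how well the one level can stand in for the other in this class, not how accurate either is. This step by the rule: -82.5 kcal/mol plus 1.9 kcal/mol comes to -80.6 kcal/mol; at ωB97M-V/def2-TZVP the calculation gives -80.1 kcal/mol; the difference, 0.5 kcal/mol, is inside the margin.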